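In `C[Si](C)(C)C/[CH:1]=[CH:7]/[CH2:2][O:4][CH:6]=[CH2:9]` an ether oxygen, O4, links a vinyl group, made of C6 and C9, to an allyl unit made of C2, C7 and C1. C1 carries the methylene group that bears the trimethylsilyl group, and C9 is an unsubstituted methylene end. To reach `C[Si](C)(C)C[C@@H:1]([CH2:9][CH:6]=[O:4])[CH:7]=[CH2:2]`, C9-C1 forms and O4-C2 breaks. In the same step C6-O4 rises to a double bond, C2-C7 rises to a double bond, C9-C6 drops to a single bond and C7-C1 drops to a single bond. The product is an aldehyde with a terminal vinyl group, and C1 becomes a stereocentre. At the saddle point the reacting atoms form a ring of six atoms in a boat shape.

The forecaster reasoned that trading an ether linkage and an alkene for a carbonyl group should release energy. It reasoned that the alkene passes from an internal to a terminal position, so the release should be somewhat smaller than in an unsubstituted parent ether. The donating silylmethyl group was expected to offset part of that loss. For the barrier, the forecaster reasoned that a boat should cost more than a chair. The substituent on C1 was expected to change the barrier electronically very little, and the forecaster thought that the boat would accommodate it less well than a chair.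

A convention comes before any energy: unless something else is named, an energy here is an electronic energy at ωB97M-V/def2-TZVP on geometries from B3LYP-D3(BJ)/def2-SVP in the gas phase, and a barrier is counted from the reactant at its lowest located minimum. For the boat saddle point the calculation finds a 37.0 kcal/mol barrier in electronic energy above the reactant at its lowest located minimum at ωB97M-V/def2-TZVP//B3LYP-D3(BJ)/def2-SVP in the gas phase. On this height, the blind forecast of 36.0 kcal/mol for the barrier in electronic energy above the reactant at its lowest located minimum at ωB97M-V/def2-TZVP//B3LYP-D3(BJ)/def2-SVP in the gas phase was 1.0 kcal/mol too low, which counts as a hit. The blind forecast of -15.0 kcal/mol for the reaction energy in electronic energy between the separate, relaxed molecules of the two sides at ωB97M-V/def2-TZVP//B3LYP-D3(BJ)/def2-SVP in the gas phase was 1.5 kcal/mol too low, which counts as a hit.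

The same saddle point can be quoted in other kinds of energy. With the vibrational ground state included, going from electronic energy to electronic energy with zero-point energy at B3LYP-D3(BJ)/def2-SVP in the gas phase lowers the barrier, counted from the reactant at its lowest located minimum, by 1.7 kcal/mol. One kind further on, going from electronic energy to enthalpy at B3LYP-D3(BJ)/def2-SVP in the gas phase lowers the barrier, counted from the reactant at its lowest located minimum, by 2.0 kcal/mol. The free energy of activation is the free energy of the transition state minus that of the reactant, and it is the quantity that enters the rate constant. In the harmonic treatment, going from electronic energy to free energy (harmonic, 1 atm) at B3LYP-D3(BJ)/def2-SVP in the gas phase moves the barrier, counted from the reactant at its lowest located minimum, by 0.7 kcal/mol, which counts as about the same. With the other treatment of the soft vibrations the result is a 35.9 kcal/mol barrier in free energy (low modes after Grimme, 1 atm) above the reactant at its lowest located minimum at ωB97M-V/def2-TZVP//B3LYP-D3(BJ)/def2-SVP in the gas phase. Changing the standard state leaves a 35.9 kcal/mol barrier in free energy (low modes after Grimme, 1 M) above the reactant at its lowest located minimum at ωB97M-V/def2-TZVP//B3LYP-D3(BJ)/def2-SVP in the gas phase.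

The starting point of the count is a separate choice. Following the path back from the saddle point leads to a minimum of its own, and counting from there yields a 36.1 kcal/mol barrier in electronic energy above the minimum at the reactant end of the path at ωB97M-V/def2-TZVP//B3LYP-D3(BJ)/def2-SVP in the gas phase.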